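Two bonds have to be made in `C[c:8]1o[c:7](C)[cH:5][cH:3]1.C1CC1[CH:9]=[S:2]>>C[C@@:8]12O[C@@:7](C)([CH:5]=[CH:3]1)[S:2][C@H:9]2C1CC1`: C8-C9 and C7-S2. As drawn, no bond breaks outright. C9-S2 drops to a single bond, C8-C3 and C5-C7 each drop to a single bond, and C3-C5 rises to a double bond.

As drawn, from left to right, this step is a hetero-Diels-Alder reaction of a diene with a thiocarbonyl compound.

What can be checked in the drawing alone? C8 and C7 each carry a methyl group, and both are bonded to the oxygen of the five-membered ring. C9 carries the cyclopropyl group and one hydrogen. In the product, C8, C3, C5, C7, S2 and C9 make up a six-membered ring, and the oxygen bridges C8 and C7. The drawing ends there: it holds connections and gives no height.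

So what has to be known before a barrier means anything? Which structures does it belong to, and at which level was the energy taken? The saddle point and the minima on both sides were optimised at B3LYP-D3(BJ)/def2-SVP. At that saddle point the reacting atoms form a ring of six atoms, endo. Every other level below is a single point on those geometries, and each number must carry its level.

How high is the saddle point, and where does the product side lie? What follows is electronic energy at B3LYP-D3(BJ)/def2-SVP in the gas phase, with each barrier counted from the separated molecules, wherever nothing else is named. The calculation gives a barrier that comes to 6.2 kcal/mol in electronic energy above the separated molecules at B3LYP-D3(BJ)/def2-SVP in the gas phase. For the two ends of the step it has a reaction energy that comes to -8.4 kcal/mol in electronic energy between the separate, relaxed molecules of the two sides at B3LYP-D3(BJ)/def2-SVP in the gas phase.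

Do these numbers belong to the saddle point alone, or to the level as well? The way to ask is to change one thing at a time, and the basis set comes next. The single point at B3LYP-D3(BJ)/def2-TZVP yields a barrier that comes to 10.0 kcal/mol in electronic energy above the separated molecules at B3LYP-D3(BJ)/def2-TZVP//B3LYP-D3(BJ)/def2-SVP in the gas phase. Beside it stands a reaction energy that comes to -5.5 kcal/mol in electronic energy between the separate, relaxed molecules of the two sides at B3LYP-D3(BJ)/def2-TZVP//B3LYP-D3(BJ)/def2-SVP in the gas phase. In electronic energy in the gas phase, the change from B3LYP-D3(BJ)/def2-SVP to B3LYP-D3(BJ)/def2-TZVP//B3LYP-D3(BJ)/def2-SVP raises the barrier, counted from the separated molecules, by 3.8 kcal/mol.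

And with the basis set left as it is, what does a change of functional give? The single point at ωB97X-D/def2-TZVP brings a barrier that comes to 12.2 kcal/mol in electronic energy above the separated molecules at ωB97X-D/def2-TZVP//B3LYP-D3(BJ)/def2-SVP in the gas phase. With it comes a reaction energy that comes to -10.1 kcal/mol in electronic energy between the separate, relaxed molecules of the two sides at ωB97X-D/def2-TZVP//B3LYP-D3(BJ)/def2-SVP in the gas phase. In electronic energy in the gas phase, the change from B3LYP-D3(BJ)/def2-SVP to ωB97X-D/def2-TZVP//B3LYP-D3(BJ)/def2-SVP raises the barrier, counted from the separated molecules, by 6.0 kcal/mol.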